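`Cl[C:1]#[N+:4][O-:8].CC[C:7](C)=[S:3]`

Let us begin with the ring of five atoms in which the bonds change: C1, N4, O8, C7 and S3. On the board we have `Cl[C:1]#[N+:4][O-:8].CC[C:7](C)=[S:3]>>CC[C@@:7]1(C)[O:8][N:4]=[C:1](Cl)[S:3]1`. As drawn, from left to right, this step is a 1,3-dipolar cycloaddition of a nitrile oxide to a thiocarbonyl group. Partner A is `[O-:8][N+:4]#[C:1]Cl`, which bears C1, N4 and O8, and partner B is `CC[C:7](C)=[S:3]`, which bears S3 and C7.

We read the drawing from left to right. In partner A, C1 carries a chlorine and is drawn triple to N4. N4 bears a formal plus charge and O8 a formal minus charge. In partner B, C7 carries a methyl and an ethyl group and is drawn double to S3. Two bonds form, C1-S3 and O8-C7, and the ring closes. S3-C7 drops to a single bond, and C1-N4 is drawn double in the product, where the formal charges are gone.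

That leaves us with several open questions. How long are the two new bonds at the saddle point? Where does that point lie between the two ends? Do electrons pass from one partner to the other? How high is the climb?

The saddle point shows lengths of 2.53 Å for C1-S3 and 2.49 Å for O8-C7 at the transition state. We set beside them C1-S3 at 1.77 Å at the product end of the path and O8-C7 at 1.44 Å. The optimised structure has a single imaginary frequency of 250i cm-1. In that mode, C1-S3 makes up 54% of the stretching of the two forming bonds in the imaginary mode, and O8-C7 makes up 46% of the stretching of the two forming bonds in the imaginary mode.

To put figures on the bonding, we note that the bond orders are of Wiberg's kind, in the IAO basis and the charges are IAO charges, at B3LYP-D3(BJ)/def2-SVP. How far has each new bond come? C1-S3 stands at 20% of its change in bond order at the transition state, and O8-C7 stands at 16% of its change in bond order. On average the two forming bonds stand at 18% of their change in bond order. Among the bonds already in place, the calculation has C1-N4 with a bond order of 2.12, S3-C7 with a bond order of 1.64 and O8-N4 with a bond order of 1.41. Now we can place this point on the path: the transition state is early, and the path has a single stage.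

Next, the electrons. Which partner gives them to the other? We look at the orbitals: the gap from the HOMO of partner A to the LUMO of partner B at B3LYP-D3(BJ)/def2-SVP, 5.3 eV, and the gap from the HOMO of partner B to the LUMO of partner A at B3LYP-D3(BJ)/def2-SVP, 5.3 eV, are about the same. At the saddle point we find a net charge of -0.01 e on partner A at the transition state and a net charge of 0.01 e on partner B at the transition state.

Now for the energies, where unless something else is named, an energy here is a free energy (low modes after Grimme, 1 M) at B3LYP-D3(BJ)/def2-TZVP on geometries from B3LYP-D3(BJ)/def2-SVP in the gas phase, and a barrier is counted from the separated molecules. How high is the climb? The calculation gives a barrier of 10.6 kcal/mol in free energy (low modes after Grimme, 1 M) above the separated molecules at B3LYP-D3(BJ)/def2-TZVP//B3LYP-D3(BJ)/def2-SVP in the gas phase. And where does the step end? Across the whole step we have a -33.4 kcal/mol reaction energy in free energy (low modes after Grimme, 1 M) between the separate, relaxed molecules of the two sides at B3LYP-D3(BJ)/def2-TZVP//B3LYP-D3(BJ)/def2-SVP in the gas phase. For steps of this kind the more reliable ωB97M-V/def2-TZVP puts the reaction energy about 10 kcal/mol lower than B3LYP-D3(BJ)/def2-TZVP does, which would make it about -43 kcal/mol in free energy for this step.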